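`CC(=O)OC[C@@H:4](C)[c:5]1[n:8][o:2][c:6](=O)[o:3]1`

Let us start at the board with what sits on the reacting atoms. The ring has five atoms: C5, N8, O2, C6 and O3. C6 carries a carbonyl oxygen, and C5 carries C4 as its one substituent. C4 is a stereocentre with a hydrogen, a methyl group and a methylene that leads to the ester group. We write the step out in full: `CC(=O)OC[C@@H:4](C)[c:5]1[n:8][o:2][c:6](=O)[o:3]1>>CC(=O)OC[C@@H:4](C)[N:8]=[C:5]=[O:3].O=[C:6]=[O:2]`. As drawn, from left to right, this step is a loss of carbon dioxide from a dioxazolone to an isocyanate (the Lossen type). Reading across the arrow, we see that C4-C5, N8-O2 and C6-O3 break and that C4-N8 forms. C6 leaves with O2 and its carbonyl oxygen as carbon dioxide.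

What should this cost? The forecaster pictured C4 moving from C5 to N8 in a single event. It reasoned that a secondary carbon should migrate competently. It thought the ester group should slow that migration only slightly. The forecaster argued that the weak nitrogen-oxygen bond should ease the climb, but it reasoned that reorganising three bonds at once would still demand activation energy. The forecaster expected the reaction to run downhill, and it reasoned that the released carbon dioxide, the opened ring and the isocyanate bonds would all favour the products.

Now we need a convention for the energies. The level is ωB97M-V/def2-TZVP//B3LYP-D3(BJ)/def2-SVP in the gas phase and the energies are given in electronic energy, unless something else is named; a barrier is counted from the reactant at its lowest located minimum. For the climb to the saddle point, the calculation gives a barrier in electronic energy above the reactant at its lowest located minimum at ωB97M-V/def2-TZVP//B3LYP-D3(BJ)/def2-SVP in the gas phase that comes to 42.4 kcal/mol. The blind forecast of 33.0 kcal/mol for the barrier in electronic energy above the reactant at its lowest located minimum at ωB97M-V/def2-TZVP//B3LYP-D3(BJ)/def2-SVP in the gas phase came out 9.4 kcal/mol too low.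

Let us walk up the ladder of energy kinds. The first rung is a barrier in electronic energy with zero-point energy above the reactant at its lowest located minimum at ωB97M-V/def2-TZVP//B3LYP-D3(BJ)/def2-SVP in the gas phase that comes to 39.1 kcal/mol. Next comes a barrier in enthalpy above the reactant at its lowest located minimum at ωB97M-V/def2-TZVP//B3LYP-D3(BJ)/def2-SVP in the gas phase that comes to 39.8 kcal/mol. The free energy then enters as a barrier in free energy (harmonic, 1 atm) above the reactant at its lowest located minimum at ωB97M-V/def2-TZVP//B3LYP-D3(BJ)/def2-SVP in the gas phase that comes to 38.3 kcal/mol. With the low modes treated after Grimme, we arrive at a barrier in free energy (low modes after Grimme, 1 atm) above the reactant at its lowest located minimum at ωB97M-V/def2-TZVP//B3LYP-D3(BJ)/def2-SVP in the gas phase that comes to 38.4 kcal/mol.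

A standard state says at which pressure or concentration each species is counted, and for dissolved species the convention is a fixed molar concentration. On that footing we write a barrier in free energy (harmonic, 1 M) above the reactant at its lowest located minimum at ωB97M-V/def2-TZVP//B3LYP-D3(BJ)/def2-SVP in the gas phase that comes to 38.3 kcal/mol. The Grimme treatment stands at a barrier in free energy (low modes after Grimme, 1 M) above the reactant at its lowest located minimum at ωB97M-V/def2-TZVP//B3LYP-D3(BJ)/def2-SVP in the gas phase that comes to 38.4 kcal/mol.

Where does the count begin? So far we have counted from the reactant at its lowest located minimum. The minimum at the reactant end of the path is a starting point of its own, and from it we have a barrier in electronic energy above the minimum at the reactant end of the path at ωB97M-V/def2-TZVP//B3LYP-D3(BJ)/def2-SVP in the gas phase that comes to 41.5 kcal/mol.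

Now for where the step leads. The path ends with a -42.3 kcal/mol reaction energy in electronic energy between the minima at the two ends of the path at ωB97M-V/def2-TZVP//B3LYP-D3(BJ)/def2-SVP in the gas phase. We also note a -47.3 kcal/mol reaction energy in electronic energy between the minima at the two ends of the path at B3LYP-D3(BJ)/def2-SVP in the gas phase. The step carries a -37.9 kcal/mol reaction energy in electronic energy between the separate, relaxed molecules of the two sides at ωB97M-V/def2-TZVP//B3LYP-D3(BJ)/def2-SVP in the gas phase. The blind forecast of -45.0 kcal/mol for the reaction energy in electronic energy between the separate, relaxed molecules of the two sides at ωB97M-V/def2-TZVP//B3LYP-D3(BJ)/def2-SVP in the gas phase came out 7.1 kcal/mol too low.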